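`CC[C:5](C)=[N+:3]=[N-:4].C[C:1]#[CH:9]>>CC[C@@:5]1(C)[N:3]=[N:4][C:1](C)=[CH:9]1`

`CC[C:5](C)=[N+:3]=[N-:4].CCO[C:1]#[CH:9]>>CCO[C:1]1=[CH:9][C@@:5](C)(CC)[N:3]=[N:4]1`

The two reactions shown share their class: either one, taken from left to right as drawn, is a 1,3-dipolar cycloaddition of a diazo compound to an alkyne.

Both reactions start from the same diazo compound, `CC[C:5](C)=[N+:3]=[N-:4]`. In it, C5 carries an ethyl and a methyl group and is doubly bonded to N3, which bears the formal positive charge, and N3 is joined to the terminal N4, which bears the formal negative charge. Its partner on the left-hand side is a terminal alkyne, with C9 bearing hydrogen and triply bonded to C1: `[CH:9]#[C:1]C` in the methyl member and `[CH:9]#[C:1]OCC` in the ethoxy member. On the right-hand side of each reaction stands one molecule, a five-membered ring of C5, N3, N4, C1 and C9: `CC[C@:5]1(C)[CH:9]=[C:1](C)[N:4]=[N:3]1` in the methyl member and `CCO[C:1]1=[CH:9][C@@:5](C)(CC)[N:3]=[N:4]1` in the ethoxy member. Two bonds are new there: C5-C9 forms and N4-C1 forms. C5-N3 drops to a single bond and C9-C1 drops to a double bond. The formal charges on N3 and N4 are gone. The one group that is changed stands on C1: a methyl group in the methyl member, and in the ethoxy member an ethoxy group joined through its oxygen. C1 is itself an atom whose bonds change. On the left-hand side the group sits on this alkyne carbon, triply bonded to C9; on the right-hand side it sits on the same atom, now a ring carbon bonded to N4 and doubly bonded to C9.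

The four reaction energies are electronic energies, computed for the gas phase; which member has the lower, that is the more negative, reaction energy is said only for differences above 1.0 kcal/mol; one definition serves both members: right-hand side less left-hand side, taken between the separate, relaxed molecules of the two sides; reactants and products keep the structures optimised at B3LYP-D3(BJ)/def2-SVP, at whichever level their energy is computed.

At B3LYP-D3(BJ)/def2-SVP the reaction energy of the methyl member is -56.3 kcal/mol and that of the ethoxy member -65.9 kcal/mol; the two differ by 9.6 kcal/mol, with the ethoxy member the lower.

Taken at ωB97M-V/def2-TZVP, the reaction energy is -60.0 kcal/mol in the methyl member's case and -69.2 kcal/mol in the ethoxy member's: the ethoxy member is lower in reaction energy by 9.2 kcal/mol.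

On paper, the ethoxy member's reaction forwards and the methyl member's backwards add up to an exchange, whose energy is the ethoxy member's reaction energy less the methyl member's.

The shifts from B3LYP-D3(BJ)/def2-SVP to ωB97M-V/def2-TZVP are -3.7 kcal/mol (the methyl member) and -3.3 kcal/mol (the ethoxy member); with its sign, the difference is -9.6 kcal/mol before and -9.2 kcal/mol after the change, 0.4 kcal/mol apart.

For 329 pairs from 315 reactions of the class, the median shift of a reaction energy is 2.5 kcal/mol in size, the median change of a difference 0.5 kcal/mol; eight in ten differences change by 1.6 kcal/mol or less; ranking is possible at B3LYP-D3(BJ)/def2-SVP for 261 pairs: at ωB97M-V/def2-TZVP the ranking comes out the same in 236, opposite in 6, too close to call in 19; that count includes this pair.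

For a pair of the class that was not counted, carry the difference at B3LYP-D3(BJ)/def2-SVP over unchanged; eight times out of ten the difference at ωB97M-V/def2-TZVP lies within 1.6 kcal/mol of that; of the 261 ranked pairs the ranking survives in 236; for a single reaction energy the median shift is 2.5 kcal/mol, two times the difference's 0.5 kcal/mol or more; what is measured is the change of level, not the error of either level.

In this pair the difference changes by 0.4 kcal/mol, within the rule's 1.6 kcal/mol; the ethoxy member stays the lower member, at B3LYP-D3(BJ)/def2-SVP and at ωB97M-V/def2-TZVP.

How often such an estimate holds was counted on some computed cases of the class; for further cases it may hold less often.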